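In the diene `CC[C:8]([CH:3]=[CH2:7])=[CH2:1]` the ethyl group sits on the inner carbon C8, which is joined to the terminus C1. The other inner carbon, C3, carries a hydrogen and links C8 to the second terminus, C7. C1 and C7 are both methylene ends, and the ethyl group stands next to C1 alone. In the aldehyde `CC(=O)OC[CH:4]=[O:2]` the carbonyl carbon C4 bears a hydrogen and the acetoxymethyl group, and its doubly bonded partner is O2.

Two bonds form on each path, and the fork lies in which terminus meets which end of the carbonyl group. The meta pairing, drawn as `CC[C:8]([CH:3]=[CH2:7])=[CH2:1].CC(=O)OC[CH:4]=[O:2]>>CC[C:8]1=[CH:3][CH2:7][O:2][C@@H:4](COC(C)=O)[CH2:1]1`, forms C1-C4 and C7-O2. The para pairing, drawn as `CC[C:8]([CH:3]=[CH2:7])=[CH2:1].CC(=O)OC[CH:4]=[O:2]>>CC[C:8]1=[CH:3][CH2:7][C@H:4](COC(C)=O)[O:2][CH2:1]1`, forms C7-C4 and C1-O2. On both, C4-O2, C1-C8 and C3-C7 drop to single bonds, and C3-C8 rises to a double bond. Each pairing comes as an endo path and an exo path, and these two share the same bond changes. At the transition state of every path the reacting atoms form a ring of six atoms.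

From the structures alone, the forecaster reasoned that the ethyl group on C8 would build up nucleophilic character at C1. It reasoned that C4 would be the electrophilic end of the carbonyl group and O2 the nucleophilic end. The forecaster expected that C1 with C4 and C7 with O2 would be the matched pairing. The para pairing should carry a mismatch that would raise the barrier. The forecaster took the acetoxymethyl group to be saturated, which is true of its linking carbon but not of its ester carbonyl, and reasoned that the group would offer the diene no real contact in the endo arrangement. The forecaster expected that the exo path would have the lower barrier within each pairing.

Energies are given in electronic energy at ωB97M-V/def2-TZVP//B3LYP-D3(BJ)/def2-SVP in the gas phase and a barrier is counted from the separated molecules, unless something else is named. On the sequence of the four paths, the blind forecast that the barriers would rise in the order the exo meta path, the endo meta path, the exo para path and the endo para path does not hold: in rising order of the barrier in electronic energy above the separated molecules at ωB97M-V/def2-TZVP//B3LYP-D3(BJ)/def2-SVP in the gas phase: the endo meta path, 22.2 kcal/mol; the endo para path, 23.5 kcal/mol, and the exo meta path, 24.5 kcal/mol, about the same; the exo para path, 25.6 kcal/mol. The four barriers span a range of 3.4 kcal/mol between the lowest and the highest value of the barrier in electronic energy above the separated molecules at ωB97M-V/def2-TZVP//B3LYP-D3(BJ)/def2-SVP in the gas phase in the series. Taking the two endo paths side by side, the barrier in electronic energy above the separated molecules at ωB97M-V/def2-TZVP//B3LYP-D3(BJ)/def2-SVP in the gas phase of the endo para path lies 1.3 kcal/mol above that of the endo meta path. The endo meta path is favoured over the endo para path, of the paths computed.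

The geometries of the four saddle points come next. In the meta pairing the endo path has 2.03 Å for C1-C4 and 2.08 Å for C7-O2 at the transition state of the endo meta path, and the exo path has 2.07 Å for C1-C4 and 2.06 Å for C7-O2 at the transition state of the exo meta path. In the para pairing the endo path has 2.02 Å for C7-C4 and 2.07 Å for C1-O2 at the transition state of the endo para path, and the exo path has 2.03 Å for C7-C4 and 2.06 Å for C1-O2 at the transition state of the exo para path. The transition state is central in all four paths.

Bond orders are Wiberg bond orders in the IAO basis and charges are IAO charges, at B3LYP-D3(BJ)/def2-SVP. The two diene termini can be compared across the endo paths. The endo meta structure carries a charge of -0.30 e on C1 at the transition state of the endo meta path and a charge of -0.13 e on C7. The endo para structure carries a charge of -0.29 e on C7 at the transition state of the endo para path and a charge of -0.14 e on C1.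

The meta paths end in `CCC1=CCO[C@@H](COC(C)=O)C1` and the para paths in `CCC1=CC[C@H](COC(C)=O)OC1`. For the four paths, listed in rising order of the reaction energy in electronic energy between the separate, relaxed molecules of the two sides at ωB97M-V/def2-TZVP//B3LYP-D3(BJ)/def2-SVP in the gas phase: the endo meta path, -29.0 kcal/mol, and the exo meta path, -29.0 kcal/mol, and the exo para path, -28.6 kcal/mol, and the endo para path, -28.5 kcal/mol, about the same.

A second set of barriers comes from the method used for the geometries themselves. There the endo meta path comes to a barrier of 16.0 kcal/mol in electronic energy above the separated molecules at B3LYP-D3(BJ)/def2-SVP in the gas phase on the endo meta path. The endo para path comes to a barrier of 16.1 kcal/mol in electronic energy above the separated molecules at B3LYP-D3(BJ)/def2-SVP in the gas phase on the endo para path.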